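In the imine `C/[N:9]=[CH:5]/[CH:6]=[C:4](/c1cccc([N+](=O)[O-])c1)[CH3:8]` the carbon C4 bears a methyl group, C8, and a 3-nitrophenyl group, and C4 is doubly bonded to C6; C6 is joined to C5, which is doubly bonded to N9, and N9 carries a methyl group of its own. The second member, `C/[N:9]=[CH:5]/[CH:6]=[C:4](/C=O)[CH3:8]`, is the same chain with a formyl group on C4 in place of the aryl ring. The varied group stands on C4, directly next to C8, the carbon that loses H8. Drawn for the 3-nitrophenyl member, the step is `C/[N:9]=[CH:5]/[CH:6]=[C:4](/c1cccc([N+](=O)[O-])c1)[CH3:8]>>C[NH:9]/[CH:5]=[CH:6]\[C:4](c1cccc([N+](=O)[O-])c1)=[CH2:8]`. H8-C8 breaks and H8-N9 forms in the same step, while C8-C4 rises to a double bond, C6-C5 rises to a double bond, C4-C6 drops to a single bond and C5-N9 drops to a single bond. The product has a methylene end, C8, on C4 and the former H8 on N9.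

From these structures the forecaster reasoned that H8 would travel toward the more electronegative N9 with some proton-like character. It reasoned that partial negative charge would spread over C8, C4, C6 and C5. The forecaster mistakenly expected the formyl group to draw that charge into its oxygen, though resonance places such a charge on C8, C6 and N9, not on C4 or a group there. On the forecaster's reasoning, a formyl group on C4 should also make the hydrogens on C8 more acidic. The forecaster judged that the meta nitro group of the other member would act mostly inductively. It expected the aryl ring to twist and to engage less with the charge. The forecaster concluded that the formyl member would have the lower barrier by a small margin.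

Unless something else is named, an energy here is an electronic energy at ωB97M-V/def2-TZVP on geometries from B3LYP-D3(BJ)/def2-SVP in the gas phase and a barrier is counted from the reactant at its lowest located minimum. On the order of the two members, the blind forecast that the formyl member would have the lower barrier does not hold: the barrier in electronic energy above the reactant at its lowest located minimum at ωB97M-V/def2-TZVP//B3LYP-D3(BJ)/def2-SVP in the gas phase for the 3-nitrophenyl member, 27.4 kcal/mol, is lower than that for the formyl member, 31.6 kcal/mol. In the calculation, the barrier in electronic energy above the reactant at its lowest located minimum at ωB97M-V/def2-TZVP//B3LYP-D3(BJ)/def2-SVP in the gas phase of the formyl member lies 4.2 kcal/mol above that of the 3-nitrophenyl member. The blind forecast of 1.5 kcal/mol for the gap by which the formyl member would lie below the other, both barriers taken in electronic energy above the reactant at its lowest located minimum at ωB97M-V/def2-TZVP//B3LYP-D3(BJ)/def2-SVP in the gas phase, came out 5.7 kcal/mol too large.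

Turning to the transition states, bond orders are Wiberg bond orders in the IAO basis, at B3LYP-D3(BJ)/def2-SVP. The bond to ask about is H8-C8, then H8-N9. For these two bonds at H8, H8-C8 and H8-N9 are about equally far along at the transition state of the 3-nitrophenyl member, and H8-C8 and H8-N9 are about equally far along at the transition state of the formyl member. The two members are about the same in the H8-N9 distance, the H8-C8 distance, the mean share of their change in bond order that the two forming and breaking bonds have made and the synchronicity, all at the transition state. Along the path, the transition state is central in both members. At the end of the step, the reaction energy in electronic energy between the reactant and the product, each at its lowest located minimum at ωB97M-V/def2-TZVP//B3LYP-D3(BJ)/def2-SVP in the gas phase for the 3-nitrophenyl member, 1.7 kcal/mol, is lower than that for the formyl member, 2.8 kcal/mol. For the geometry's own level, the barrier in electronic energy above the reactant at its lowest located minimum at B3LYP-D3(BJ)/def2-SVP in the gas phase for the 3-nitrophenyl member, 24.2 kcal/mol, is lower than that for the formyl member, 27.5 kcal/mol.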